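`CC[C:6]1=[CH:1][C:2](=O)[C@H:5]1[Si](C)(C)C`

Take the drawn reactant group by group. It is a four-membered ring of carbon atoms with a carbonyl group in it. The carbonyl carbon is C2, and its neighbours in the ring are C1 and C5. C5 carries a trimethylsilyl group and one hydrogen. C1 carries one hydrogen only. The fourth ring atom, C6, carries an ethyl group and is joined to C1 by the ring's double bond. As drawn, the step is `CC[C:6]1=[CH:1][C:2](=O)[C@H:5]1[Si](C)(C)C>>CC/[C:6]([CH:1]=[C:2]=O)=[CH:5]/[Si](C)(C)C`.

The step drawn here, read from left to right, is an electrocyclic ring opening of a cyclobutenone to a vinylketene.

Which bonds have to change? Compare the two sides atom by atom. C2-C5 breaks, and it is the one bond lost from the ring. C2-C1 rises to a double bond, which gives C2 two double bonds, one to oxygen and one to C1. C6-C5 rises to a double bond. C1-C6 drops to a single bond. On the right of the arrow an open chain runs from C5 through C6 and C1 to C2, which ends in the oxygen. The ethyl group stays on C6 and the silyl group stays on C5 on both sides of the arrow.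

What would the structures lead one to expect? The forecaster reasoned that the carbonyl on C2 would make the opening easier. It argued that the loss of C2-C5 would only need to turn that carbonyl into a ketene. The forecaster thought that the silyl group on the breaking carbon would lower the barrier relative to an unsubstituted ring. It judged the height of the barrier from these two groups. The forecaster pictured a single concerted event through one saddle. The transition state should be central on the stretch of C2-C5.

With these expectations on the table, the path can be followed from the reactant end. Two conventions come first. The level is B3LYP-D3(BJ)/def2-SVP in the gas phase and the energies are given in electronic energy, unless something else is named; a barrier is counted from the minimum at the reactant end of the path. The bond orders are of Wiberg's kind, in the IAO basis and the charges are IAO charges.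

What is there to look at in the molecule along the path? Each point gives the energy, and beside it the length and bond order of C2-C5. 25% into the stretch of the path in which the bonds change, the electronic energy at B3LYP-D3(BJ)/def2-SVP in the gas phase stands at 15.4 kcal/mol above the minimum at the reactant end of the path; C2-C5 is 1.86 Å long (bond order 0.71).

Where on the path does the top come? The transition state lies at 56% of the stretch of the path in which the bonds change. A yardstick for that position is the bond that breaks. C2-C5 reaches half of its change at 48% of that stretch. The blind forecast that the transition state would be central does not hold: judged by how far the bond changes have come, the transition state is late.

How many stages does the profile have on the way from one minimum to the other? The forecast that the path would run in one stage holds: the path has a single stage.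

How high is the saddle? The calculation arrives at a 22.5 kcal/mol barrier in electronic energy above the minimum at the reactant end of the path at B3LYP-D3(BJ)/def2-SVP in the gas phase. Beside it stands a 24.8 kcal/mol barrier in electronic energy above the minimum at the reactant end of the path at ωB97M-V/def2-TZVP//B3LYP-D3(BJ)/def2-SVP in the gas phase. The blind forecast of 27.0 kcal/mol for the barrier in electronic energy above the minimum at the reactant end of the path at B3LYP-D3(BJ)/def2-SVP in the gas phase came out 4.5 kcal/mol too high.

What does the molecule look like at the saddle itself? The atoms to look at are again C2 and C5, and the distance between them. 56% into the stretch of the path in which the bonds change, the electronic energy at B3LYP-D3(BJ)/def2-SVP in the gas phase stands at 22.5 kcal/mol above the minimum at the reactant end of the path; C2-C5 is 2.17 Å long (bond order 0.39).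

At 56% of that stretch the path is not yet at its end: the energy there lies 20.3 kcal/mol above the minimum at the product end of the path. The step has a reaction energy in electronic energy between the minima at the two ends of the path at B3LYP-D3(BJ)/def2-SVP in the gas phase that comes to 2.2 kcal/mol.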